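On seeing `[H]/[N:3]=[CH:9]/[N:1]=[C:2](N)N` drawn beside `N[C:2]1(N)[N:1]=[CH:9][NH:3]1`, the forecaster thought of a chain of four atoms folding back on itself. The end nitrogen N3 has to reach the carbon C2, which carries the two amino groups, and the new bond C2-N3 forms. On the drawing C2-N1 drops to a single bond, C9-N1 rises to a double bond, and C9-N3 drops to a single bond. The product is a ring of four atoms with one double bond inside it.

The forecaster reasoned that the open chain would be stabilised by delocalisation along its whole length, with the amino lone pairs feeding into it. It reasoned that ring closure would give all of this up, and that C2 would end as a saturated carbon locked into a small ring. From this the forecaster expected a strongly uphill step, and it expected the transition state to come late. The forecaster argued that donation from the two amino groups should make C2 a poorer target for N3, which should push the barrier up. It thought the lone pair on N3 could give some help in the attack. Twisting the chain to bring N3 over C2 was expected to cost energy as well. For the new bond the forecaster expected a shorter distance at the transition state than in a closure that joins two carbons, because it thought the finished bond would be shorter and the transition state late.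

Now to the computed geometry. The reacting atoms C2, N1, C9 and N3 form a ring of four atoms at the saddle point, and the optimised structure there has C2-N3 at 1.81 Å at the transition state. On that distance: the forecast of 1.92 Å for C2-N3 is 0.11 Å longer than the calculated value and counts as a hit. For reference, the closed ring has C2-N3 at 1.55 Å at the product end of the path.

How far have the bonds come along? A word on terms: by bond order is meant the Wiberg bond order in the IAO basis, by charge the IAO charge, at B3LYP-D3(BJ)/def2-SVP. The calculation finds C2-N3 with a bond order of 0.57 at the transition state, and C2-N3 stands at 64% of its change in bond order. Around the rest of the ring stand C2-N1 with a bond order of 1.00, C9-N1 with a bond order of 1.63 and C9-N3 with a bond order of 1.31. The blind forecast that the transition state would be late holds: this is a late transition state.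

What remains is the cost of the step. For the energies, what follows is electronic energy at ωB97M-V/def2-TZVP on geometries from B3LYP-D3(BJ)/def2-SVP in the gas phase wherever nothing else is named, with each barrier counted from the minimum at the reactant end of the path. Going from open chain to ring comes with a reaction energy of 36.2 kcal/mol in electronic energy between the minima at the two ends of the path at ωB97M-V/def2-TZVP//B3LYP-D3(BJ)/def2-SVP in the gas phase. The climb to the saddle point comes out as a 40.5 kcal/mol barrier in electronic energy above the minimum at the reactant end of the path at ωB97M-V/def2-TZVP//B3LYP-D3(BJ)/def2-SVP in the gas phase. As for this height, the blind forecast of 41.0 kcal/mol for the barrier in electronic energy above the minimum at the reactant end of the path at ωB97M-V/def2-TZVP//B3LYP-D3(BJ)/def2-SVP in the gas phase lies 0.5 kcal/mol over the calculated value and counts as a hit.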